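The question is how high the barrier is for the step `C1CCCC(C1)c1[c:5]([CH:7]=[CH2:3])c(N)c(n(n1)C)=O.F[C:6](F)F>>C1CC(CCC1)c1[c:5]([CH:7][CH2:3][C:6](F)(F)F)c(N)c(=O)n(n1)C` and how long C3-C6 is at the saddle point.

The forecaster reasoned that a strong carbon-carbon sigma bond would be gained at the cost of only a pi bond, so the step should be strongly exothermic. It expected an early transition state with a long forming bond. The forecaster pictured the trifluoromethyl radical as pyramidal, highly reactive and electron-poor, and it expected this radical to add readily to an electron-rich alkene. The forecaster argued that the amino group and the donor character of the ring should give polar stabilization through partial charge transfer to the radical. The forecaster thought the carbonyl and the two ring nitrogens would temper this effect. It reasoned that the cyclohexyl and amino groups would probably twist the vinyl group out of the ring plane, and that this would reduce conjugation at the transition state. The forecaster judged the terminal methylene C3 to be unhindered. It reasoned that free energy should add a penalty as soft modes between the partners stiffen. It assumed no full bimolecular entropy cost. The forecaster concluded with one figure for the barrier and one for C3-C6 at the transition state.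

The drawing shows an attack of a carbon radical at the unsubstituted end of a vinyl arene.

The ring of the substrate is six-membered, and C5 carries the vinyl group between the ring carbon with the cyclohexyl group and the ring carbon with the amino group. In the product the trifluoromethyl group is bonded to C3, C3-C7 becomes single, and the unpaired electron is drawn on C7.

Gas-phase free energy (low modes treated after Grimme, 1 atm and 298 K) is meant, counted from the complex of the two partners. The origin of both geometries and energies is OrbMol v2, a neural network potential.

For the step as drawn, the calculation returns a -40.3 kcal/mol reaction energy, between the two end minima. The climb to the transition state comes out as a barrier of 5.0 kcal/mol. The blind forecast of 4.0 kcal/mol for the barrier turned out 1.0 kcal/mol too low. One arrangement and conformer of the partners was followed, and a lower one is not ruled out.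

The vinyl unit comes next, with a C3-C7 separation of 1.33 Å at the start of the path, a C3-C7 distance of 1.34 Å in the transition state and a C3-C7 distance of 1.50 Å at the end of the path. Its link to the ring has C7-C5 of length 1.48 Å at the reactant end, a C7-C5 distance of 1.46 Å in the transition structure and a C7-C5 distance of 1.39 Å at the path's product end. The new bond shows C3-C6 at 1.51 Å at the product end and a C3-C6 distance of 2.53 Å in the transition state. The guess of 2.35 Å for C3-C6 proved 0.18 Å too short. The potential imitates ωB97M-V in def2-TZVPD.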